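`C[C@:1]1(c2ccc([N+](=O)[O-])cc2)[CH:7]=[CH:8][CH2:9]1>>C/[C:1](c1ccc([N+](=O)[O-])cc1)=[CH:7]/[CH:8]=[CH2:9]`

`C[C@@:1]1(c2cccc([N+](=O)[O-])c2)[CH:7]=[CH:8][CH2:9]1>>C/[C:1](c1cccc([N+](=O)[O-])c1)=[CH:7]/[CH:8]=[CH2:9]`

As drawn, from left to right, either reaction is an electrocyclic ring opening of a cyclobutene.

Both reactions start from the same four-membered carbon ring of C1, C7, C8 and C9, in which C7 and C8 share the ring's double bond and C9 is a methylene carbon. C1 is a quaternary ring carbon that bears a methyl group and a nitrophenyl group, and its four different substituents make it a stereocentre. In the 4-nitrophenyl member and the 3-nitrophenyl member alike, the ring bond C1-C9 breaks and no new bond forms. C1-C7 rises to a double bond, C8-C9 rises to a double bond, and C7-C8 drops to a single bond. The nitrophenyl group is attached to C1, an atom that loses a bond. The one thing that differs between the two reactions is the position of the nitro group on that phenyl ring, further off from the reacting atoms. In the 4-nitrophenyl member the nitro group stands para to the phenyl carbon bonded to C1; in the 3-nitrophenyl member it stands meta to that carbon. Each product is an open-chain diene that carries the methyl and nitrophenyl groups on C1 and ends in a methylene group at C9.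

All barriers here are electronic energies from one level, B3LYP-D3(BJ)/def2-SVP; both media use one set of geometries, optimised in the gas phase; which barrier is the lower is said only for gaps over 1.0 kcal/mol; both members' barriers are counted from the reactant at its lowest located minimum.

The 4-nitrophenyl member comes to a barrier of 31.9 kcal/mol in the gas phase, the 3-nitrophenyl member to one of 32.7 kcal/mol; with 0.8 kcal/mol between the two, the barriers are too close to call.

In a conductor-like polarizable continuum model of acetonitrile one finds a barrier of 31.1 kcal/mol for the 4-nitrophenyl member and of 32.3 kcal/mol for the 3-nitrophenyl member; the 4-nitrophenyl member's is the lower by 1.2 kcal/mol.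

With the change of medium the 4-nitrophenyl member's barrier moves by -0.8 kcal/mol and the 3-nitrophenyl member's by -0.4 kcal/mol; taken as the 3-nitrophenyl member's barrier less the 4-nitrophenyl member's, the gap is +0.8 kcal/mol in the gas phase and +1.2 kcal/mol in the conductor-like model of acetonitrile, a move of 0.4 kcal/mol.

Across 177 counted pairs of 120 reactions in this class, by size, the median move is 0.2 kcal/mol for a barrier and 0.2 kcal/mol for a gap, and eight gaps of ten move by 0.4 kcal/mol or less; the order that is called in the gas phase, in 110 pairs, stands in the conductor-like model of acetonitrile in 108, is turned round in none and is too close to call in 2; the count takes in this pair too.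

Turning to a further pair of the class, the gap in the conductor-like model of acetonitrile is usually found within 0.4 kcal/mol of the gap in the gas phase; a single barrier moves no further here than a gap: 0.2 kcal/mol in the median against 0.2 kcal/mol; what is counted is what the change of medium does to a pair's gap, not the error of the continuum model.

For this pair the gap's move is 0.4 kcal/mol: within the 0.4 kcal/mol that covers eight cases of ten; in the gas phase the two are too close to call; in the conductor-like model of acetonitrile the 4-nitrophenyl member has the lower barrier.

How often such an estimate holds was counted on some computed cases of the class; for further cases it may hold less often.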